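`CO[C:4]1=[C:1](c2ccncc2)[C@H:3]2CC[C@@H:8]1[C:9]2=[O:2]`

Bonds to track: C3-C9 and C8-C9 have to break in `CO[C:4]1=[C:1](c2ccncc2)[C@H:3]2CC[C@@H:8]1[C:9]2=[O:2]>>CO[C:4]1=[CH:8]CC[CH:3]=[C:1]1c1ccncc1.[C-:9]#[O+:2]`, and no pair of atoms gets a new bond. Reading the reactant: it is a bicyclic ketone with C3 and C8 as bridgeheads. C9 forms one bridge on its own and carries O2 as the carbonyl oxygen. Two methylene carbons form another bridge, and C1 and C4, joined by a double bond, form the remaining one. C4 bears the methoxy group and C1 the pyridine ring. Each bridgehead carries one hydrogen and is bonded to C9, to a methylene carbon and to one alkene carbon: C1 in the case of C3, C4 in the case of C8.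

Now the product side. C9 leaves with O2 as carbon monoxide, and the drawing has a triple bond between those two atoms where the ketone has a double bond. The double bonds of the ring also move: C1-C3 rises to a double bond, C4-C8 rises to a double bond, and C1-C4 drops to a single bond. The pyridine ring on C1 and the methoxy group on C4 stay where they are drawn. The diene `COC1=CCCC=C1c1ccncc1` is a six-membered ring.

The step drawn here, read from left to right, is a cheletropic loss of carbon monoxide from a cyclic ketone to a diene.

One convention for these notes: unless the sentence names something else, read every energy as electronic energy at B3LYP-D3(BJ)/def2-SVP in the gas phase and every barrier as measured from the minimum at the reactant end of the path. And for the bonds, charges are IAO charges and bond orders are Wiberg bond orders in the IAO basis.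

Go to the bridge atom C9 and its bonds C3-C9 and C8-C9 on the computed path: the point at 2% of the stretch of the path in which the bonds change has an electronic energy at B3LYP-D3(BJ)/def2-SVP in the gas phase of 10.7 kcal/mol above the minimum at the reactant end of the path, with 1.57 Å for C3-C9 (bond order 0.90), 1.66 Å for C8-C9 (0.83).

How high is the climb over the whole path? The calculation gives a barrier of 37.1 kcal/mol in electronic energy above the minimum at the reactant end of the path at B3LYP-D3(BJ)/def2-SVP in the gas phase. Beside that barrier stands a barrier of 39.7 kcal/mol in electronic energy above the minimum at the reactant end of the path at ωB97M-V/def2-TZVP//B3LYP-D3(BJ)/def2-SVP in the gas phase.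

Where does the transition state lie? The transition state comes at 50% of the stretch of the path in which the bonds change. How far along is it by the bond orders? Early or late is judged here by the bond orders: on average the two breaking bonds have come 57% of their way at the transition state (early under 40%, late over 60%), which makes it central; the place on the way, in per cent of the stretch, is a second measure. The path runs in one stage.

Back to C9 at the transition state, with C3-C9 and C8-C9 as the bonds to read: the point at 50% of the stretch of the path in which the bonds change has an electronic energy at B3LYP-D3(BJ)/def2-SVP in the gas phase of 37.1 kcal/mol above the minimum at the reactant end of the path, with 2.03 Å for C3-C9 (bond order 0.43), 2.17 Å for C8-C9 (0.35).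

From the point at 50% of that stretch the energy has 28.7 kcal/mol yet to fall to the minimum at the product end of the path. The calculation puts the step at an 8.4 kcal/mol reaction energy in electronic energy between the minima at the two ends of the path at B3LYP-D3(BJ)/def2-SVP in the gas phase.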